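Bromine sits directly on a reacting atom in both partners. In the diene `Br/[CH:7]=[CH:5]/[CH:1]=[CH2:4]` it stands on the terminal carbon C7, which is joined by a double bond to C5, while the other terminus, C4, is an unsubstituted methylene end joined by a double bond to C1. In the alkene `COC(=O)[C:2](Br)=[CH2:8]` the bromine shares C2 with the methyl ester group, and C2 is joined by a double bond to the methylene carbon C8. The step as drawn is `Br/[CH:7]=[CH:5]/[CH:1]=[CH2:4].COC(=O)[C:2](Br)=[CH2:8]>>COC(=O)[C@@:2]1(Br)[CH2:4][CH:1]=[CH:5][C@@H:7](Br)[CH2:8]1`. The step drawn here, read from left to right, is a Diels-Alder reaction. The product `COC(=O)[C@@:2]1(Br)[CH2:4][CH:1]=[CH:5][C@@H:7](Br)[CH2:8]1` is one molecule, a six-membered carbocycle that carries both bromine atoms and the methyl ester group. C4-C2 and C7-C8 are the two new bonds. C4-C1, C5-C7 and C2-C8 each drop to a single bond, and C1-C5 rises to a double bond, the one double bond of the ring. C2 now bears bromine, the ester group, C4 and C8, whereas C7 bears bromine, hydrogen, C5 and C8. The methylene carbon C8 stands between these two bromine-bearing carbons, and the product is drawn with a defined configuration at each of them. The comparison is of electronic energies in the gas phase; by reaction energy is meant the difference between the separate, relaxed molecules of the two sides; both levels are run on one set of geometries, from B3LYP-D3(BJ)/def2-SVP. For this step the calculation gives a reaction energy of -49.9 kcal/mol at B3LYP-D3(BJ)/def2-SVP and of -42.8 kcal/mol at B3LYP-D3(BJ)/def2-TZVP: the reaction energy shifts by +7.1 kcal/mol. For this class (4,069 counted steps), the same change of level shifts the reaction energy by +7.6 kcal/mol in the median, by +5.0 kcal/mol to +8.9 kcal/mol in eight of ten; this step is among those counted and lies inside that span. Given a further step of the class, the estimate of the reaction energy at B3LYP-D3(BJ)/def2-TZVP is the value at B3LYP-D3(BJ)/def2-SVP plus 7.6 kcal/mol, usually to within 2.6 kcal/mol, as far as that span reaches from the median; such a margin covers the move from one level to the other and says nothing of the error left at the second. This step by the rule: -49.9 kcal/mol plus 7.6 kcal/mol comes to -42.3 kcal/mol; at B3LYP-D3(BJ)/def2-TZVP the calculation gives -42.8 kcal/mol; 0.5 kcal/mol apart, inside the margin.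

How often such an estimate holds was counted on some computed cases of the class; for further cases it may hold less often.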